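Methyl member: `C[C:5]1=[CH:8][CH2:3][C:6](=[O:7])[C@H:9]1C>>C/[C:5]([CH:8]=[CH2:3])=[CH:9]\C.[C-:6]#[O+:7]`

Propanoyl member: `CCC(=O)[C:5]1=[CH:8][CH2:3][C:6](=[O:7])[C@@H:9]1C>>CCC(=O)/[C:5]([CH:8]=[CH2:3])=[CH:9]\C.[C-:6]#[O+:7]`

As drawn, from left to right, either reaction is a cheletropic loss of carbon monoxide from a cyclic ketone to a diene.

Same in both: the core is a five-membered all-carbon ring holding a ketone and one carbon-carbon double bond. Atom by atom, C5 is double-bonded to C8, C8 is joined to the methylene carbon C3, C3 to the carbonyl carbon C6, C6 to C9, and C9 closes the ring back to C5. O7 is the ketone oxygen on C6, and C9 carries a hydrogen and a methyl group. Two bonds break, the same two in both members: C3-C6 and C9-C6. That takes C6 and O7 out of the ring. In the carbon chain that remains, C3-C8 rises to a double bond, C5-C9 rises to a double bond, and C8-C5 drops to a single bond; in the fragment that leaves, C6-O7 rises to a triple bond. The one group that is changed sits on C5: a methyl group in the methyl member, a propanoyl group in the propanoyl member, bonded to C5 through its carbonyl carbon. C5 is directly next to C9, one end of a breaking bond, and it is itself an atom of C8-C5 and C5-C9. Products in both: carbon monoxide and an open-chain diene running C3, C8, C5, C9, with the changed group still on C5 and the methyl group still on C9.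

The energies at both levels rest on the geometries optimised at B3LYP-D3(BJ)/def2-SVP; every barrier below is an electronic energy in the gas phase; the two barriers have one kind of zero: the reactant at its lowest located minimum; which barrier is the lower is said only for gaps over 1.0 kcal/mol. For the methyl member the barrier at M06-2X/def2-TZVP is 53.5 kcal/mol, for the propanoyl member it is 52.4 kcal/mol; the gap is 1.1 kcal/mol, and the lower barrier is the propanoyl member's. At ωB97M-V/def2-TZVP the barrier is 55.9 kcal/mol for the methyl member and 55.1 kcal/mol for the propanoyl member: the two lie 0.8 kcal/mol apart, too close to call. Going from M06-2X/def2-TZVP to ωB97M-V/def2-TZVP, the barrier of the methyl member moves by +2.4 kcal/mol, that of the propanoyl member by +2.7 kcal/mol; the gap between the two, counted as the propanoyl member's barrier less the methyl member's, changes from -1.1 kcal/mol to -0.8 kcal/mol, by 0.3 kcal/mol. With 320 pairs of 264 reactions of this class counted, by size, the median move is 2.4 kcal/mol for a barrier and 0.2 kcal/mol for a gap, and eight gaps of ten move by 0.4 kcal/mol or less; where the gap is called at M06-2X/def2-TZVP, in 144 pairs, the order holds at ωB97M-V/def2-TZVP in 123, turns in none and is too close to call in 21; this pair is one of those counted. With a further pair of the class in view, the gap at ωB97M-V/def2-TZVP is estimated as the gap at M06-2X/def2-TZVP, plus or minus 0.4 kcal/mol in eight cases of ten; against a gap's 0.2 kcal/mol, a barrier's own median move is 2.4 kcal/mol: twice as much or more; what is counted is how the change of level carries through a pair, not the error of either level. Worked on this pair: a move of 0.3 kcal/mol, within the 0.4 kcal/mol that eight of ten keep; the propanoyl member has the lower barrier at M06-2X/def2-TZVP; at ωB97M-V/def2-TZVP the two are too close to call.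

How often such an estimate holds was counted on some computed cases of the class; for further cases it may hold less often.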